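Look at the two molecules before anything else. The diene is `CC[c:8]1[cH:7][cH:4][cH:6]o1`, a five-membered ring with one oxygen, and its reacting ends are C8 and C6. C8 carries an ethyl group, while C6 carries only a hydrogen. The partner is `CC(=O)/[CH:2]=[CH:1]/Cl`, where C2 bears an acetyl group and C1 bears a chlorine. What has to happen? C8-C2 forms and C6-C1 forms. Inside the old ring C7-C4 rises to a double bond, while C8-C7 drops to a single bond and C4-C6 drops to a single bond. Between the two carbons of the alkene, C2-C1 drops to a single bond. The result is `CC[C@@]12C=C[C@@H](O1)[C@H](Cl)[C@H]2C(C)=O`, with the oxygen as a bridge, and the reacting atoms form a ring of six atoms at the exo saddle point.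

How high would you put the climb, with nothing but these drawings? The forecaster reasoned that the acetyl group on C2 lowers the acceptor orbital of the alkene. It reasoned that the ethyl group on C8 is a weak donor that raises the diene orbital. Against this, the forecaster argued that the furan ring must give up its special stabilisation, so the barrier should be neither low nor very high. For the energy of reaction, the forecaster thought that two new single bonds are gained, but that the lost ring stabilisation and the new quaternary carbon at C8 would have to be paid for.

Now you need a convention: energies are given in electronic energy at ωB97M-V/def2-TZVP//B3LYP-D3(BJ)/def2-SVP in the gas phase, unless something else is named, and a barrier is counted from the separated molecules. On that footing the calculation finds a 17.9 kcal/mol barrier in electronic energy above the separated molecules at ωB97M-V/def2-TZVP//B3LYP-D3(BJ)/def2-SVP in the gas phase. For the height of the saddle point, the blind forecast of 20.0 kcal/mol for the barrier in electronic energy above the separated molecules at ωB97M-V/def2-TZVP//B3LYP-D3(BJ)/def2-SVP in the gas phase lies 2.1 kcal/mol over the calculated value. The blind forecast of -12.0 kcal/mol for the reaction energy in electronic energy between the separate, relaxed molecules of the two sides at ωB97M-V/def2-TZVP//B3LYP-D3(BJ)/def2-SVP in the gas phase lies 1.8 kcal/mol over the calculated value and counts as a hit.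

What do other levels make of the same geometries? Set side by side, the barrier in electronic energy above the separated molecules in the gas phase, always with the saddle point and the minima on both sides as optimised at B3LYP-D3(BJ)/def2-SVP, comes to 13.7 kcal/mol at B3LYP-D3(BJ)/def2-SVP, 14.9 kcal/mol at M06-2X/6-31G(d), 18.4 kcal/mol at M06-2X/def2-TZVP, 17.0 kcal/mol at ωB97X-D/6-311+G(d,p) and 17.9 kcal/mol at ωB97M-V/def2-TZVP. Measured against the geometry's own level, going from B3LYP-D3(BJ)/def2-SVP to M06-2X/6-31G(d)//B3LYP-D3(BJ)/def2-SVP, in electronic energy in the gas phase, raises the barrier, counted from the separated molecules, by 1.2 kcal/mol. With the triple-zeta basis, going from B3LYP-D3(BJ)/def2-SVP to M06-2X/def2-TZVP//B3LYP-D3(BJ)/def2-SVP, in electronic energy in the gas phase, raises the barrier, counted from the separated molecules, by 4.7 kcal/mol. Likewise, going from B3LYP-D3(BJ)/def2-SVP to ωB97X-D/6-311+G(d,p)//B3LYP-D3(BJ)/def2-SVP, in electronic energy in the gas phase, raises the barrier, counted from the separated molecules, by 3.4 kcal/mol.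

And a surrounding medium? For acetonitrile, going from the gas phase to a conductor-like polarizable continuum model of acetonitrile at B3LYP-D3(BJ)/def2-SVP, in electronic energy, lowers the barrier, counted from the separated molecules, by 1.5 kcal/mol, and going from the gas phase to the SMD (solvation model based on density) continuum model of acetonitrile at B3LYP-D3(BJ)/def2-SVP, in electronic energy, lowers the barrier, counted from the separated molecules, by 1.1 kcal/mol. For toluene, going from the gas phase to a conductor-like polarizable continuum model of toluene at B3LYP-D3(BJ)/def2-SVP, in electronic energy, moves the barrier, counted from the separated molecules, by 0.7 kcal/mol, which counts as about the same, and going from the gas phase to the SMD (solvation model based on density) continuum model of toluene at B3LYP-D3(BJ)/def2-SVP, in electronic energy, moves the barrier, counted from the separated molecules, by 0.0 kcal/mol, which counts as about the same.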